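In `FC(F)(F)O/[CH:4]=[CH:3]/[CH:5]=[CH:2]/CCCC[CH:6]=[CH2:7]>>FC(F)(F)O[C@H:4]1[CH2:7][C@@H:6]2CCCC[C@H:2]2[CH:5]=[CH:3]1`, which bonds have to be made and broken, and how high is the barrier for doing it?

Start with the bonds, by their labels. C2-C6 forms and C4-C7 forms: these are the two new bonds, and no bond breaks outright. Four existing bonds change their order instead. C2-C5 drops to a single bond, C3-C4 drops to a single bond, and C6-C7 drops to a single bond. C3-C5 rises to a double bond.

Now read the reactant along its chain to see how those changes connect. C4 carries the trifluoromethoxy group and is double-bonded to C3. C3 is joined by a single bond to C5, and C5 is double-bonded to C2. So C4, C3, C5 and C2 make up a diene, and its two ends are C4 and C2. C2 also carries a chain of four methylene groups, and that chain ends at C6. C6 is double-bonded to C7, a methylene end. The diene and its partner double bond therefore belong to one molecule, linked by that chain.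

The product as drawn is `FC(F)(F)O[C@@H:4]1[CH:3]=[CH:5][C@@H:2]2CCCC[C@H:6]2[CH2:7]1`, and it holds two six-membered rings that share one bond. C2-C6 is that shared bond. It closes the carbocycle made of C2, the four methylene groups and C6. C4-C7 closes the second ring, which runs through C4, C3, C5, C2, C6 and C7. In that ring C3-C5 is the one double bond, and the trifluoromethoxy group stands on C4. All six bond changes belong to the same step, with one saddle point between reactant and product.

How high is that saddle point?

Each number in a solvent rests on single points at the gas-phase geometries, in electronic energy at B3LYP-D3(BJ)/def2-SVP, and is set against the gas phase; the barrier is counted from the minimum at the reactant end of the path; up to 0.5 kcal/mol counts as about the same. The calculation gives this step a barrier of 15.3 kcal/mol in the gas phase. Acetonitrile leaves the barrier unchanged to the tenth of a kcal/mol in the conductor-like model and lowers it by 0.3 kcal/mol in SMD: both count as about the same as in the gas phase. Toluene leaves the barrier unchanged to the tenth of a kcal/mol in the conductor-like model and lowers it by 0.3 kcal/mol in SMD: both count as about the same as in the gas phase. Between the two solvents in the conductor-like model the barrier differs by 0.0 kcal/mol, which counts as about the same. Charges are IAO charges. The labelled atoms as drawn are the four diene carbons C2, C3, C4 and C5 and the two carbons C6 and C7 of the partner double bond, and the bonds that change at them are C2-C6, C4-C7, C2-C5, C3-C4, C3-C5 and C6-C7. Signs aside, the labelled atoms bear about as much charge at the transition state as at the reactant end of the path. Take 100 steps computed alike whose labelled atoms bear about as much charge, signs aside, at the transition state: acetonitrile in the conductor-like model lowers the barrier in 46 of them, leaves it about the same in 36 and raises it in 18; this step is among the 36 with about the same barrier; in SMD acetonitrile leaves this step's barrier about the same.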